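Which bonds change in `C1COC([C:5](C2OCCO2)=[O+:8][O-:1])O1>>C1COC([C:5]2(C3OCCO3)[O:1][O:8]2)O1`, and what margin belongs on a further step of the same class?

The step drawn here, read from left to right, is a closure of a carbonyl oxide to a dioxirane.

The bond to be made is C5-O1, and C5-O8 drops to a single bond; no bond between the labelled atoms is drawn as broken. The reactant is a neutral molecule with two formal charges: C5 is double-bonded to O8, O8 bears the positive charge, and O1, bound to O8 by a single bond, bears the negative charge. C5 carries two identical substituents. Each substituent is a saturated five-membered ring of three carbons and two oxygens, attached to C5 through the ring carbon that stands between the two ring oxygens. The product is a dioxirane, a three-membered ring of C5, O1 and O8, in which each of the two oxygens is joined to the other and to C5 by a single bond. Neither oxygen carries a formal charge in the product. C5 there has four single bonds, two to the oxygens of the new ring and two to the substituent rings.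

All energies are electronic energies in the gas phase; a reaction energy is the difference between the reactant and the product, each at its lowest located minimum; both levels are run on one set of geometries, from B3LYP-D3(BJ)/def2-SVP. For this step the calculation gives a reaction energy of -24.8 kcal/mol at B3LYP-D3(BJ)/def2-SVP and of -29.9 kcal/mol at ωB97M-V/def2-TZVP; that is a shift of -5.1 kcal/mol. For this class (32 counted steps), the median shift is -4.6 kcal/mol, with eight of ten between -5.9 kcal/mol and -3.8 kcal/mol; among those counted, this step lies inside that span. For a further step in this class, the reaction energy at ωB97M-V/def2-TZVP is estimated as the one at B3LYP-D3(BJ)/def2-SVP less 4.6 kcal/mol, allowing 1.3 kcal/mol, as far as that span reaches from the median; such a margin covers the move from one level to the other and says nothing of the error left at the second. Applied to this step, the rule turns -24.8 kcal/mol into -29.4 kcal/mol (less 4.6 kcal/mol); the value computed at ωB97M-V/def2-TZVP is -29.9 kcal/mol; the two values lie 0.5 kcal/mol apart, inside the margin; if the 4.6 kcal/mol is left out, the gap comes to 5.1 kcal/mol.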